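`CO[C:5]1=[CH:6][C:3](=O)[C@H:4]1c1ccco1`

C3-C4 breaks. C3-C6 rises to a double bond. C5-C4 rises to a double bond. C6-C5 drops to a single bond. Both reactants are drawn with a four-membered ring, and both products are open chains. For the 2-furyl member the whole step reads `CO[C:5]1=[CH:6][C:3](=O)[C@H:4]1c1ccco1>>CO/[C:5]([CH:6]=[C:3]=O)=[CH:4]\c1ccco1`, and the cyanomethyl member runs through the same labelled atoms as `CO[C:5]1=[CH:6][C:3](=O)[C@H:4]1CC#N>>CO/[C:5]([CH:6]=[C:3]=O)=[CH:4]\CC#N`.

What separates the two reactions? One group, the one on C4. The 2-furyl member starts from `CO[C:5]1=[CH:6][C:3](=O)[C@H:4]1c1ccco1`, the cyanomethyl member from `CO[C:5]1=[CH:6][C:3](=O)[C@H:4]1CC#N`. C4 stands at one end of the breaking bond C3-C4 and at one end of C5-C4. The varied group therefore sits directly on a reacting atom, and in the product it stays on C4. In the 2-furyl member a ring carbon is bonded to C4. In the cyanomethyl member a methylene carbon stands between C4 and the cyano group.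

Does this exchange on C4 touch the barrier, and in which direction? Energies are needed here, and the level is ωB97M-V/def2-TZVP//B3LYP-D3(BJ)/def2-SVP in the gas phase and the energies are given in electronic energy, unless something else is named; a barrier is counted from the minimum at the reactant end of the path. Between the two groups, going from the cyanomethyl member to the 2-furyl member lowers the barrier in electronic energy above the minimum at the reactant end of the path at ωB97M-V/def2-TZVP//B3LYP-D3(BJ)/def2-SVP in the gas phase by 3.6 kcal/mol, from 26.3 kcal/mol to 22.7 kcal/mol.

What do the two saddle points look like? Bond lengths and charges can be set side by side, and the charges are IAO charges and the bond orders are of Wiberg's kind, in the IAO basis, at B3LYP-D3(BJ)/def2-SVP. The bond to ask about is C3-C4, the one that breaks and that carries the varied group at one end. The atoms to ask about are its two ends, C3 and C4. In the calculation, the two members are about the same in the C3-C4 distance, the charge on C3 and the charge on C4, all at the transition state.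

Where on the path does each saddle point stand, between the closed ring and the open chain? For this step, the transition state is central in both members.

Where does each path end? The 2-furyl member arrives at `CO/C(C=C=O)=C\c1ccco1`, the cyanomethyl member at `CO/C(C=C=O)=C\CC#N`. Both of these chains are computed as minima at the end of the path, and the reaction energy in electronic energy between the minima at the two ends of the path at ωB97M-V/def2-TZVP//B3LYP-D3(BJ)/def2-SVP in the gas phase for the cyanomethyl member, 7.6 kcal/mol, is higher than that for the 2-furyl member, 3.5 kcal/mol.

How far does the barrier gap hang on the method used for the energies? The geometries come from a method of their own, and that method supplies barriers too. For the ring opening it gives a barrier for the 2-furyl member of 17.5 kcal/mol in electronic energy above the minimum at the reactant end of the path at B3LYP-D3(BJ)/def2-SVP in the gas phase. Beside it stands a barrier for the cyanomethyl member of 23.1 kcal/mol in electronic energy above the minimum at the reactant end of the path at B3LYP-D3(BJ)/def2-SVP in the gas phase.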